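In `CCC[C:7]1=[CH:4][CH:9]=[CH:3][S:2][C:6]1(C)C>>CCC[C:7](/[CH:4]=[CH:9]\[CH:3]=[S:2])=[C:6](C)C` S2-C6 is the one bond that has to be broken, while S2-C3, C6-C7 and C4-C9 are the three that have to become double bonds. As drawn, from left to right, this step is a six-electron ring opening of a 2H-thiopyran, in which the bond from sulfur to the saturated ring carbon breaks, to an open-chain thiocarbonyl compound with a cis middle double bond. The reactant `CCC[C:7]1=[CH:4][CH:9]=[CH:3][S:2][C:6]1(C)C` is a six-membered ring of five carbons and one sulfur, running S2, C3, C9, C4, C7, C6. S2 has two ring neighbours, C3 and C6. C6 bears two methyl groups besides its bonds to S2 and C7. C7 bears a propyl chain and is doubly bonded to C4. C4, C9 and C3 each bear one hydrogen. C6 and C7 bear no hydrogen, and they are neighbours in the ring. C9 is doubly bonded to C3, and the single bond C4-C9 joins the two ring double bonds. With S2-C6 broken, the ring opens between sulfur and C6. C7-C4 drops to a single bond, and C9-C3 drops to a single bond. The product `CCC[C:7](/[CH:4]=[CH:9]\[CH:3]=[S:2])=[C:6](C)C` is open-chain, with S2 terminal and bonded to C3 alone, and C6 bearing two methyl groups and a double bond to C7. Measured from the reactant at its lowest located minimum, the two barriers share one level, B3LYP-D3(BJ)/def2-SVP, which also gave geometries and harmonic frequencies; the gas counts as ideal, 1 atm, 298.15 K; in this class one molecule passes through the saddle point. Zero-point energy, thermal enthalpy and entropy all change on the way up; the first two changes, and minus the temperature times the third, make the electronic barrier a free energy of activation. For this step the calculation gives 23.1 kcal/mol in electronic energy and 21.0 kcal/mol in free energy: its correction is -2.1 kcal/mol. The entropy term alone comes to -0.7 kcal/mol: a single molecule keeps its translation and nearly all its rotation on the way to the saddle point. Among 290 steps of this class the correction runs from -2.0 kcal/mol to -1.2 kcal/mol in four cases of five, with -1.6 kcal/mol as its median; the step told here lies under that range. For a further step of the class: its electronic barrier less 1.6 kcal/mol, margin 0.4 kcal/mol: enough in at least four of five counted steps. For this step the median correction gives 21.5 kcal/mol, the computed barrier 21.0 kcal/mol: a gap of 0.5 kcal/mol, outside the margin. This step's electronic barrier is better taken from ωB97M-V/def2-TZVP, which on the same geometries gives 31.5 kcal/mol.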